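Question: how does the four-membered ring of `C[C:4]1(N)[C:6](=O)[O:5][CH2:1]1` come apart into `C[C:4](N)=[CH2:1]` and `O=[C:6]=[O:5]`, how high is the barrier, and where on the path does the transition state lie?

Start with the drawn structure. The reactant holds a ring of four atoms: C1, C4, C6 and O5. C1 is a methylene carbon, joined to the ring oxygen O5 on one side and to C4 on the other. C4 carries a methyl group and an amino group and has no hydrogen of its own. C6 is the carbonyl carbon, joined to C4, to O5 and to an oxygen outside the ring. To reach the products, C4-C6 breaks and C1-O5 breaks. C4-C1 rises to a double bond, with methyl and amino groups remaining on C4. C6-O5 rises to a double bond, which gives the second product its two carbon-oxygen double bonds. The reacting atoms are those of the ring itself.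

What would one expect from the structures alone? The forecaster reasoned that the bond from the ring oxygen to the methylene carbon was the weaker and more polarizable of the two breaking bonds. It reasoned that stretching this bond would shift charge onto the two oxygen atoms, and that the carbonyl oxygen would help to take this charge up. The bond from the quaternary carbon to the carbonyl carbon was expected to lengthen only afterwards. The forecaster expected the path to pass through no intermediate. The forecaster thought that the nitrogen lone pair and the methyl group would stabilise the growing double bond and so bring the barrier down. The forecaster argued that the energy released would pull the transition state toward the reactant side, but that the amount of bond breaking required would keep it in the middle.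

Now the calculation, followed from the reactant end. Two conventions apply throughout: barriers are counted from the minimum at the reactant end of the path; unless something else is named they are given in electronic energy, in the gas phase, at B3LYP-D3(BJ)/def2-SVP, and bond orders are Wiberg bond orders in the IAO basis.

The place to look at near the start is the pair of ring bonds that must go. 5% into the stretch of the path in which the bonds change, the electronic energy at B3LYP-D3(BJ)/def2-SVP in the gas phase stands at 14.2 kcal/mol above the minimum at the reactant end of the path; C4-C6 is 1.56 Å long (bond order 0.87), C1-O5 is 1.71 Å long (0.82).

The next thing to look at is the same pair of bonds at the top of the profile. 53% into that stretch the energy stands at 42.7 kcal/mol; C4-C6 is 1.84 Å long (bond order 0.48), C1-O5 is 2.07 Å long (0.27). This point is the saddle point, and its height is a 42.7 kcal/mol barrier in electronic energy above the minimum at the reactant end of the path at B3LYP-D3(BJ)/def2-SVP in the gas phase. A single-point energy on the same geometries gives a 46.8 kcal/mol barrier in electronic energy above the minimum at the reactant end of the path at ωB97M-V/def2-TZVP//B3LYP-D3(BJ)/def2-SVP in the gas phase.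

With the path traced, the answers can be set against what was foreseen. On the height of the climb, the blind forecast of 38.0 kcal/mol for the barrier in electronic energy above the minimum at the reactant end of the path at B3LYP-D3(BJ)/def2-SVP in the gas phase lies 4.7 kcal/mol under the calculated value. The blind forecast that the path would run in one stage holds: the path runs in one stage. As to where the saddle point sits, the forecast that the transition state would be central holds: judged by how far the bond changes have come, the transition state is central. The sequence of the two ring bonds: the forecast that C1-O5 would change before C4-C6 along the path has the numbers leaning in its favour: they put C1-O5 ahead, though not by enough on every measure for a firm call.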